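`C/[N:4]=[C:3](C)\[C:5](O)=[CH:2]\O`

One bond has to be made: C2-N4 forms, and with it a ring of four atoms closes, made of C2, C5, C3 and N4. In the drawing C5-C2 drops to a single bond, C5-C3 rises to a double bond, and C3-N4 drops to a single bond. No bond is broken outright. The hydroxy member reads `C/[N:4]=[C:3](C)\[C:5](O)=[CH:2]\O>>C[N:4]1[C:3](C)=[C:5](O)[C@@H:2]1O`.

What is changed between the two reactions? The group on C5 is a hydroxy group in `C/[N:4]=[C:3](C)\[C:5](O)=[CH:2]\O` and an amino group in `C/[N:4]=[C:3](C)\[C:5](N)=[CH:2]\O`. Everything else is kept: the methyl groups on N4 and C3 and the hydroxy group on C2.

Where does C5 sit relative to the new bond? C5 takes no part in C2-N4 itself. It is the direct neighbour of C2 and belongs to the closing ring, and both of its ring bonds change their order.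

How high is the climb to the ring, and what does the exchange on C5 do to it? For the energies, the level is ωB97M-V/def2-TZVP//B3LYP-D3(BJ)/def2-SVP in the gas phase and the energies are given in electronic energy, unless something else is named; a barrier is counted from the minimum at the reactant end of the path. The calculation finds that from the amino member to the hydroxy member the barrier in electronic energy above the minimum at the reactant end of the path at ωB97M-V/def2-TZVP//B3LYP-D3(BJ)/def2-SVP in the gas phase goes up by 2.1 kcal/mol, from 46.0 kcal/mol to 48.1 kcal/mol.

What does the geometry's own level give for each climb? For the hydroxy member the calculation gives a barrier of 47.0 kcal/mol in electronic energy above the minimum at the reactant end of the path at B3LYP-D3(BJ)/def2-SVP in the gas phase for the hydroxy member. For the amino member it gives a barrier of 44.5 kcal/mol in electronic energy above the minimum at the reactant end of the path at B3LYP-D3(BJ)/def2-SVP in the gas phase for the amino member.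

Now to the two transition states. C2-N4 is the bond to ask about: how far has it come when the top of the path is reached? Here by bond order is meant the Wiberg bond order in the IAO basis, at B3LYP-D3(BJ)/def2-SVP. According to the calculation, the share of its change in bond order that C2-N4 has made at the transition state of the amino member, 51%, and that at the transition state of the hydroxy member, 50%, are about the same.

Where on the path from open chain to ring does the top lie? By the calculation, the transition state is central in both members.

Where does the step end, once the four-membered ring is closed in `CC1=C(O)[C@H](O)N1C` and in `CC1=C(N)C(O)N1C`? The calculation finds that the reaction energy in electronic energy between the minima at the two ends of the path at ωB97M-V/def2-TZVP//B3LYP-D3(BJ)/def2-SVP in the gas phase for the amino member, 12.9 kcal/mol, is lower than that for the hydroxy member, 14.3 kcal/mol.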